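What sits on the reacting atoms? In the alkene `CO/[CH:3]=[CH:8]/[N+](=O)[O-]`, C3 carries a methoxy group and C8 carries a nitro group, and each of the two carbons keeps one hydrogen. In the azide `Fc1c(F)c(F)c([N:1]=[N+:7]=[N-:6])c(F)c1F`, N1 carries the pentafluorophenyl ring, N7 is the middle nitrogen and N6 the terminal one. The whole step as drawn is `Fc1c(F)c(F)c([N:1]=[N+:7]=[N-:6])c(F)c1F.CO/[CH:3]=[CH:8]/[N+](=O)[O-]>>CO[C@@H:3]1[N:6]=[N:7][N:1](c2c(F)c(F)c(F)c(F)c2F)[C@H:8]1[N+](=O)[O-]`.

As drawn, from left to right, this step is a 1,3-dipolar cycloaddition of an azide to an alkene.

What has to change? Two bonds form, N1-C8 and N6-C3. C8-C3 drops to a single bond, and so does N1-N7. The product `CO[C@@H:3]1[N:6]=[N:7][N:1](c2c(F)c(F)c(F)c(F)c2F)[C@H:8]1[N+](=O)[O-]` therefore has a ring of five atoms, with the nitro group on the carbon bonded to N1 and the methoxy group on the carbon bonded to N6.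

A careful reader next asks where the structures come from. The saddle point and the minima on both sides were optimised at B3LYP-D3(BJ)/def2-SVP in gas phase, and every other level here is a single point on those geometries. At the saddle point, the reacting atoms form a ring of five atoms. Two questions stay open. How high is the barrier? And how far does that number differ from one level to the next?

For the answer, energies are given in electronic energy at B3LYP-D3(BJ)/def2-SVP in the gas phase and a barrier is counted from the separated molecules, unless something else is named. The optimisation level itself brings a barrier that comes to 15.8 kcal/mol above the separated molecules, in electronic energy at B3LYP-D3(BJ)/def2-SVP in the gas phase. A first single point on those geometries brings a barrier that comes to 21.3 kcal/mol above the separated molecules, in electronic energy at ωB97M-V/def2-TZVP//B3LYP-D3(BJ)/def2-SVP in the gas phase. A second one yields a barrier that comes to 25.1 kcal/mol above the separated molecules, in electronic energy at ωB97X-D/def2-TZVP//B3LYP-D3(BJ)/def2-SVP in the gas phase. The third yields a barrier that comes to 21.1 kcal/mol above the separated molecules, in electronic energy at ωB97X-D/6-311+G(d,p)//B3LYP-D3(BJ)/def2-SVP in the gas phase.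

What about the two ends of the step, taken on their own? The optimisation level assigns them a reaction energy that comes to -21.4 kcal/mol between the separate, relaxed molecules of the two sides, in electronic energy at B3LYP-D3(BJ)/def2-SVP in the gas phase. The first single point assigns a reaction energy that comes to -26.8 kcal/mol between the separate, relaxed molecules of the two sides, in electronic energy at ωB97M-V/def2-TZVP//B3LYP-D3(BJ)/def2-SVP in the gas phase. The second comes with a reaction energy that comes to -21.8 kcal/mol between the separate, relaxed molecules of the two sides, in electronic energy at ωB97X-D/def2-TZVP//B3LYP-D3(BJ)/def2-SVP in the gas phase. The third comes with a reaction energy that comes to -26.0 kcal/mol between the separate, relaxed molecules of the two sides, in electronic energy at ωB97X-D/6-311+G(d,p)//B3LYP-D3(BJ)/def2-SVP in the gas phase.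

A barrier quoted from a paper carries its level with it, so the sceptic wants each gap spelled out. For the first single point, in electronic energy in the gas phase, the change from B3LYP-D3(BJ)/def2-SVP to ωB97M-V/def2-TZVP//B3LYP-D3(BJ)/def2-SVP raises the barrier, counted from the separated molecules, by 5.5 kcal/mol. For the second, in electronic energy in the gas phase, the change from B3LYP-D3(BJ)/def2-SVP to ωB97X-D/def2-TZVP//B3LYP-D3(BJ)/def2-SVP raises the barrier, counted from the separated molecules, by 9.3 kcal/mol. For the third, in electronic energy in the gas phase, the change from B3LYP-D3(BJ)/def2-SVP to ωB97X-D/6-311+G(d,p)//B3LYP-D3(BJ)/def2-SVP raises the barrier, counted from the separated molecules, by 5.3 kcal/mol.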